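How high is the barrier of this reaction, when one saddle point seems to carry so many different numbers?

Start with what is drawn: `CC(C)(C)/[CH:8]=[CH:6]/[CH:4]=[CH2:2].FC[CH:3]=[O:1]>>CC(C)(C)[C@@H:8]1[CH:6]=[CH:4][CH2:2][O:1][C@@H:3]1CF`. On the left, the chain C8, C6, C4, C2 carries a tertiary butyl group on C8, and C2 is a bare methylene end. In the other molecule a fluoromethyl group sits on C3, the carbon of the carbonyl C3-O1. As drawn, from left to right, this step is a hetero-Diels-Alder reaction of a diene with a heterodienophile. C8-C3 forms and C2-O1 forms, which closes a ring of six atoms. C6-C4 rises to a double bond, C8-C6 drops to a single bond, C4-C2 drops to a single bond, and C3-O1 drops to a single bond.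

From the structures alone, what would one say? The forecaster reasoned that the fluoromethyl group should pull electron density from the carbonyl and help the diene attack. It reasoned that the tertiary butyl group on C8 should hamper the approach to C3. It expected the diene to pay as well for reaching its cisoid shape. The forecaster expected these costs to raise the barrier a little. For the overall energy, the forecaster reasoned that turning two pi bonds into two sigma bonds should pay well. It also reasoned that the carbon-oxygen pi bond given up would be worth more than a carbon-carbon one. It expected some further penalty from the two groups on adjacent ring carbons.

Now the calculation. Energies are given in electronic energy at ωB97M-V/def2-TZVP//B3LYP-D3(BJ)/def2-SVP in the gas phase and a barrier is counted from the separated molecules, unless something else is named. The climb to the saddle point comes to a 24.9 kcal/mol barrier at ωB97M-V/def2-TZVP//B3LYP-D3(BJ)/def2-SVP in the gas phase, in electronic energy, above the separated molecules. On the height of that climb, the blind forecast of 28.0 kcal/mol for the barrier in electronic energy above the separated molecules at ωB97M-V/def2-TZVP//B3LYP-D3(BJ)/def2-SVP in the gas phase lies 3.1 kcal/mol over the calculated value.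

Now go through the kinds of energy, one at a time. Next comes a 28.0 kcal/mol barrier at ωB97M-V/def2-TZVP//B3LYP-D3(BJ)/def2-SVP in the gas phase, in electronic energy with zero-point energy, above the separated molecules. The enthalpy of activation is the enthalpy difference between the saddle point and the starting molecules, which includes zero-point and thermal vibrational energy. In enthalpy the step has a 26.6 kcal/mol barrier at ωB97M-V/def2-TZVP//B3LYP-D3(BJ)/def2-SVP in the gas phase, in enthalpy, above the separated molecules. The harmonic treatment brings a 42.5 kcal/mol barrier at ωB97M-V/def2-TZVP//B3LYP-D3(BJ)/def2-SVP in the gas phase, in free energy (harmonic, 1 atm), above the separated molecules. Treating the low modes after Grimme brings a 42.5 kcal/mol barrier at ωB97M-V/def2-TZVP//B3LYP-D3(BJ)/def2-SVP in the gas phase, in free energy (low modes after Grimme, 1 atm), above the separated molecules. The last choice is the standard state, and with it we reach a 40.6 kcal/mol barrier at ωB97M-V/def2-TZVP//B3LYP-D3(BJ)/def2-SVP in the gas phase, in free energy (low modes after Grimme, 1 M), above the separated molecules.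

All of these count from the separated molecules. The two partners can also meet in a complex, and that complex is a second starting point. From there the calculation has a 26.9 kcal/mol barrier at ωB97M-V/def2-TZVP//B3LYP-D3(BJ)/def2-SVP in the gas phase, in electronic energy, above the complex of the two partners. The same zero in free energy yields a 31.2 kcal/mol barrier at ωB97M-V/def2-TZVP//B3LYP-D3(BJ)/def2-SVP in the gas phase, in free energy (low modes after Grimme, 1 M), above the complex of the two partners.

Finally, where does the step lead? The step has a -22.9 kcal/mol reaction energy at ωB97M-V/def2-TZVP//B3LYP-D3(BJ)/def2-SVP in the gas phase, in electronic energy, between the separate, relaxed molecules of the two sides. The path has a -20.9 kcal/mol reaction energy at ωB97M-V/def2-TZVP//B3LYP-D3(BJ)/def2-SVP in the gas phase, in electronic energy, between the minima at the two ends of the path. The geometry method has a -19.3 kcal/mol reaction energy at B3LYP-D3(BJ)/def2-SVP in the gas phase, in electronic energy, between the minima at the two ends of the path. The blind forecast of -18.0 kcal/mol for the reaction energy in electronic energy between the separate, relaxed molecules of the two sides at ωB97M-V/def2-TZVP//B3LYP-D3(BJ)/def2-SVP in the gas phase lies 4.9 kcal/mol over the calculated value.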